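Let us start with what our forecaster had on the board: the structures and the list of bonds that change, and not one number from the calculation. We write the same thing up now, so that we stand where it stood: `C[C@H:9]1[C:6](F)=[CH:2][CH2:7][S:4]1(=O)=O>>C/[CH:9]=[C:6](/F)[CH:2]=[CH2:7].O=[S:4]=O`.

Let us read the left side together. The ring has five atoms, C9, C6, C2, C7 and S4. C9 carries a methyl group and a hydrogen, C6 carries the fluorine, and S4 carries two oxygens and sits between C9 and C7. On the right stand an open chain of five carbons and sulfur dioxide. C9-S4 and C7-S4 break. C9-C6 rises to a double bond, C2-C7 rises to a double bond, and C6-C2 drops to a single bond. As drawn, from left to right, this step is a cheletropic loss of sulfur dioxide from a 3-sulfolene to a diene.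

Now we follow the forecaster's thinking. The forecaster reasoned that the methyl group makes C9 a secondary carbon. It argued that C9-S4 would be the weaker of the two bonds, and that it should stretch further than C7-S4 at the transition state. The forecaster judged that the fluorine on C6 should do little to the barrier. It expected the methyl group on C9 to lower the barrier a little. The forecaster reasoned that forming a conjugated diene and a very stable small molecule should help drive the loss. It guessed one figure for the barrier and one for each carbon-sulfur length. The forecaster concluded that the transition state should be central, with both carbon-sulfur bonds stretched and the diene only partly formed.

Now we turn to the optimised structures and take one bond at a time. We begin at C9, where the geometry has C9-S4 at 1.86 Å at the reactant end of the path, and then C9-S4 at 2.24 Å at the transition state. The forecast of 2.52 Å for C9-S4 came out 0.28 Å too long.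

Next we move across the ring. Over at C7 the computed path has C7-S4 at 1.84 Å at the reactant end of the path, and then C7-S4 at 2.43 Å at the transition state. The forecast of 2.30 Å for C7-S4 came out 0.13 Å too short, which counts as a hit. Set side by side on the board, C7-S4 at the transition state, 2.43 Å, is longer than C9-S4, 2.24 Å. The forecaster's guess that C9-S4 would stretch further than C7-S4 does not hold.

Now we change our measure. By bond order is meant the Wiberg bond order in the IAO basis, by charge the IAO charge, at B3LYP-D3(BJ)/def2-SVP. With that agreed, how far has each bond come? At the saddle point the two breaking bonds show a bond order of 0.39 for C9-S4 at the transition state and a bond order of 0.29 for C7-S4. The carbon chain shows a bond order of 1.27 for C9-C6, a bond order of 1.42 for C2-C7 and a bond order of 1.44 for C6-C2. In terms of progress, C9-S4 stands at 49% of its change in bond order, and C7-S4 stands at 61% of its change in bond order. On average the two breaking bonds stand at 55% of their change in bond order. The blind forecast that the transition state would be central holds: the saddle point is central.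

We still have the sulfur to look at. On S4 we find a charge of 1.90 e on S4 at the reactant end of the path, and then a charge of 1.50 e on S4 at the transition state. The path runs in one stage.

That leaves the energies, and we fix our convention for them before writing any down. Energies are given in electronic energy with zero-point energy at ωB97M-V/def2-TZVP//B3LYP-D3(BJ)/def2-SVP in the gas phase, unless something else is named, and a barrier is counted from the reactant at its lowest located minimum. Across the whole step we have a reaction energy of 11.8 kcal/mol in electronic energy with zero-point energy between the separate, relaxed molecules of the two sides at ωB97M-V/def2-TZVP//B3LYP-D3(BJ)/def2-SVP in the gas phase. The climb to the saddle point comes out as a barrier of 34.8 kcal/mol in electronic energy with zero-point energy above the reactant at its lowest located minimum at ωB97M-V/def2-TZVP//B3LYP-D3(BJ)/def2-SVP in the gas phase. The blind forecast of 32.0 kcal/mol for the barrier in electronic energy with zero-point energy above the reactant at its lowest located minimum at ωB97M-V/def2-TZVP//B3LYP-D3(BJ)/def2-SVP in the gas phase came out 2.8 kcal/mol too low.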